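The forecaster's first thought on seeing `C/[C:6](=[N:9]/[CH:8](C)C)[C:2](C)(C)O` was that this would be a fragmentation. The products are `C[CH:2](C)O` and `C[C-:6]=[N+:9]=[C:8](C)C`. Reading the drawn structures for myself: C2-H8 forms, C2-C6 breaks and C8-H8 breaks, and the reacting atoms close a ring of five atoms at the saddle point. One molecule goes in, two come out.

The forecaster's reasoning, kept short for later. The forecaster judged the charge-separated product to be a costly species, with no group on it that could stabilise the dipole. It reasoned that two sigma bonds would be given up for one sigma bond and a weak pi interaction, so the barrier should sit above a strongly unfavourable reaction energy. The forecaster thought the geometry would add to that, because H8 would have to reach a saturated carbon inside a small ring. The forecaster argued that the hydroxyl group on C2 could stabilise whatever character develops there, and it expected a greatly stretched C2-C6 at the saddle point. For C2-H8 the forecaster pictured a hydrogen considerably transferred, with a distance that should exceed a normal bond to carbon. The forecaster concluded that the transition state should be late, because it expected the reaction to cost so much energy.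

Bond orders (Wiberg, IAO basis) and IAO charges are ours, at B3LYP-D3(BJ)/def2-SVP on the geometries of the RGD1 data set. The saddle point and the energies are that set's own: electronic energies at B3LYP-D3/TZVP in the gas phase, each side as the set optimised it, each molecule on its own. The set assigned the saddle point to this reaction with a trained classifier, and it reports no path followed from it at a DFT level.

Geometry comes before energy in these notes. The new bond to hydrogen appears in the optimised saddle point as C2-H8 measuring 1.45 Å at the transition state. The forecast of 1.45 Å for C2-H8 came out exactly right, which counts as a hit. The carbon-carbon bond that breaks shows up as C2-C6 measuring 2.58 Å. On that distance, the forecast of 2.50 Å for C2-C6 came out 0.08 Å too short, which counts as a hit. The old bond to hydrogen completes the ring, with C8-H8 measuring 1.33 Å.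

Next the bond orders, which say what the distances mean. The computed values are C2-H8 with a bond order of 0.43, C2-C6 with a bond order of 0.26 and C8-H8 with a bond order of 0.49. The bond between C8 and N9 is worth noting beside them, with C8-N9 with a bond order of 1.12. Setting the two breaking bonds side by side: C2-C6 is further along than C8-H8 at the transition state.

Now the energies. The calculation gives a 40.5 kcal/mol reaction energy. For the way back there is a reverse barrier of 40.5 kcal/mol above the separate products. In the forward direction the saddle point stands at a barrier above the reactant that comes to 81.0 kcal/mol. As for the height, the blind forecast of 92.0 kcal/mol for the barrier came out 11.0 kcal/mol too high.

Finally, where the saddle point sits between the two sides. As shares of the change in each bond: C2-H8 has made 47% of its change in bond order at the transition state, C2-C6 has made 72% of its change in bond order, and C8-H8 has made 47% of its change in bond order. The three forming and breaking bonds have made 55% of their change in bond order on average. About the position, the blind forecast that the transition state would be late does not hold: the transition state is central.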